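Step to keep straight later: who sits where in `c1cc(C[C:8]#[CH:7])co1.C[S:6][OH:2]>>C[S@:6]([C:8](Cc1ccoc1)=[CH2:7])=[O:2]`. On the alkyne side, C8 carries a methylene group, and that methylene is tied to a furan ring. C7, at the other end of the triple bond, carries only its own hydrogen. On the other partner, S6 carries a methyl group and O2, and O2 carries H2. In the product, S6 sits on C8 and still bears the methyl group and O2, while C7 has become a methylene end with the former H2 as one of its two hydrogens. Two bonds form, C7-H2 and C8-S6, and one breaks, O2-H2. C7-C8 is drawn triple on the left and double on the right, and S6-O2 goes from single to double. The atoms at these changes are C7, C8, S6, O2 and H2, five in all.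

The step drawn here, read from left to right, is a syn addition of a sulfenic acid to an alkyne over five centres, giving the vinyl sulfoxide.

The saddle point and the minima on both sides were optimised at B3LYP-D3(BJ)/def2-SVP. The other two levels, B3LYP/6-31G(d) and ωB97X-D/def2-SVP, are single points on those same geometries, with no new optimisation. What does each of those two levels do to the barrier? How high is the barrier at each level? And what is the reaction energy at each? The level is B3LYP-D3(BJ)/def2-SVP in the gas phase and the energies are given in electronic energy, unless something else is named; a barrier is counted from the separated molecules.

Shifts come first, one level at a time, starting with the level whose basis set differs from the geometry's own. From B3LYP-D3(BJ)/def2-SVP to B3LYP/6-31G(d)//B3LYP-D3(BJ)/def2-SVP the barrier, counted from the separated molecules, rises by 8.9 kcal/mol (this shift includes the effect of dropping the dispersion correction); both barriers are in electronic energy in the gas phase. Now the other single-point level, which keeps the basis set of the geometry's own level. From B3LYP-D3(BJ)/def2-SVP to ωB97X-D/def2-SVP//B3LYP-D3(BJ)/def2-SVP the barrier, counted from the separated molecules, rises by 5.1 kcal/mol; both barriers are in electronic energy in the gas phase.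

And the barriers themselves, level by level, in that same order? With the saddle point and the minima on both sides kept as optimised at B3LYP-D3(BJ)/def2-SVP, the barrier in electronic energy above the separated molecules in the gas phase comes to 4.1 kcal/mol at B3LYP-D3(BJ)/def2-SVP, 13.0 kcal/mol at B3LYP/6-31G(d) and 9.2 kcal/mol at ωB97X-D/def2-SVP.

Now the whole step, from the two molecules on the left to the product on the right. The calculation has a reaction energy of -28.9 kcal/mol in electronic energy between the separate, relaxed molecules of the two sides at B3LYP-D3(BJ)/def2-SVP in the gas phase. Next in line stands a reaction energy of -25.1 kcal/mol in electronic energy between the separate, relaxed molecules of the two sides at B3LYP/6-31G(d)//B3LYP-D3(BJ)/def2-SVP in the gas phase. The last entry for the step is a reaction energy of -27.1 kcal/mol in electronic energy between the separate, relaxed molecules of the two sides at ωB97X-D/def2-SVP//B3LYP-D3(BJ)/def2-SVP in the gas phase.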